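`Fc1ccc([N:8]=[N+:4]=[N-:7])cc1.NC(=O)[CH:6]=[CH2:5]`

The ring of atoms in which the bonds change has five members at the saddle point, N8, N4, N7, C5 and C6, and they come from the two molecules of this reaction: `Fc1ccc([N:8]=[N+:4]=[N-:7])cc1.NC(=O)[CH:6]=[CH2:5]>>NC(=O)[C@H:6]1[N:8](c2ccc(F)cc2)[N:4]=[N:7][CH2:5]1`. The step drawn here, read from left to right, is a 1,3-dipolar cycloaddition of an azide to an alkene.

The azide, `[N-:7]=[N+:4]=[N:8]c1ccc(F)cc1`, contributes a chain of three nitrogens. N8 carries the aryl group, N4 is the middle nitrogen with the formal plus charge, and N7 is the terminal nitrogen with the formal minus charge. The aryl group is a phenyl ring with a fluorine para to N8. N4 carries no substituent and is bonded only to N8 and N7. In the azide, N7 has N4 as its only neighbour.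

The alkene, `[CH2:5]=[CH:6]C(N)=O`, contributes two carbons. C6 carries one hydrogen and the primary amide group, attached through its carbonyl carbon. C5 is the unsubstituted methylene end, with its two hydrogens.

Now the changes. N8-C6 forms, joining the aryl-bearing nitrogen to the amide-bearing carbon. N7-C5 forms at the other end, joining the terminal nitrogen to the methylene carbon. N8-N4, drawn double in the azide, drops to a single bond. C6-C5, the alkene double bond, drops to a single bond as well. N7-N4 is drawn double on both sides of the arrow. No bond is drawn as breaking: each of these atoms keeps the neighbours it had in its starting molecule and gains the new ones.

The product is `NC(=O)[C@@H:6]1[CH2:5][N:7]=[N:4][N:8]1c1ccc(F)cc1`. Going round its ring from N8, the atoms run N4, N7, C5, C6 and back to N8. N8 has three single bonds, to the aryl group, N4 and C6. The formal charges on N4 and N7 are gone. C6 is a stereocentre, drawn as one configuration, with the amide group and one hydrogen on it. C5 is a methylene between N7 and C6. The aryl group and the amide group stand on neighbouring ring atoms, N8 and C6. At the saddle point the amide's carbonyl group is s-trans to the reacting C6-C5 double bond.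

Counted from the complex of the two partners, the energies are electronic, at B3LYP-D3(BJ)/def2-SVP in the gas phase; how far a bond has come is measured by the share made of its change in Wiberg bond order from end to end of the path. The step has a barrier of 16.2 kcal/mol and a reaction energy of -23.4 kcal/mol. At the saddle point N8-C6 measures 2.15 Å (bond order 0.31) and N7-C5 measures 2.08 Å (bond order 0.41). On the mean the two forming bonds have come 36% of their way at the saddle point; the 434 steps of its class computed alike show a median of 35%, eight of ten between 26% and 39%: this step lies inside that span. Up to a reaction energy of -21.0 kcal/mol, their median, these steps make up the more downhill half, with saddle points at a median of 34%; the other half at 37%: in this class the bonds have come less far at the saddle points of the more downhill steps; this step is of the more downhill half. The 87 classes computed alike, cut in three by their median reaction energies: in the most downhill third (-107.9 kcal/mol to -31.5 kcal/mol) the classes' saddle points lie at a median of 27%, in the middle third at 39%, in the third at the uphill end (-9.5 kcal/mol to +39.7 kcal/mol) at 51%; this step's class, at -21.0 kcal/mol, is of the middle third; for related steps textbooks know this direction, the more downhill the earlier the saddle point, as the Hammond postulate.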